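`CC(=O)OC[C:8]1=[CH:7][O:3][C:1]1(C)C>>CC(=O)OC[C:8]([CH:7]=[O:3])=[C:1](C)C`

`COC(=O)c1ccc([C:8]2=[CH:7][O:3][C:1]2(C)C)cc1>>COC(=O)c1ccc([C:8]([CH:7]=[O:3])=[C:1](C)C)cc1`

Taken from left to right as drawn, the one reaction is a four-electron ring opening of a 2H-oxete and so is the other.

A single change separates the two structures: the acetoxymethyl member carries an acetoxymethyl group on C8, where the 4-(methoxycarbonyl)phenyl member carries a 4-(methoxycarbonyl)phenyl group. On the left-hand side of each reaction stands a four-membered ring of three carbons and one oxygen, with one carbon-carbon double bond in it. Its atoms run from C1 through O3, C7 and C8 back to C1; C1 bears two methyl groups, C7 bears a hydrogen, and the ring double bond is C7-C8. On the right-hand side of each reaction the ring is gone, and an open-chain unsaturated aldehyde stands in its place, with C7 as the aldehyde carbon and O3 as its oxygen.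

The changes between the labelled atoms are the same in both reactions. O3-C1 breaks. O3-C7 rises to a double bond, C8-C1 rises to a double bond, and C7-C8 drops to a single bond.

On both sides of both reactions the changed group stands directly on C8, an atom whose bonds change. In the acetoxymethyl member a methylene carbon is the atom bonded to C8, and the acetate oxygen is bonded to that methylene. In the 4-(methoxycarbonyl)phenyl member a benzene ring carbon is the atom bonded to C8, and the methoxycarbonyl group stands para to that carbon on the ring.

Neither the level nor the medium changes: each number is a reaction energy at B3LYP-D3(BJ)/def2-SVP in the gas phase; reactants and products keep the structures optimised at B3LYP-D3(BJ)/def2-SVP, where their harmonic frequencies are computed as well; for both members the reaction energy is taken between the reactant and the product, each at its lowest located minimum, right-hand side less left-hand side; lower means further towards the negative; at 1.0 kcal/mol or less apart, two reaction energies are too close to call; a molecule's zero-point-corrected energy takes in, beside the electronic energy, the energy that its harmonic vibrations keep at absolute zero.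

In electronic energy the acetoxymethyl member shows a reaction energy of -21.5 kcal/mol, the 4-(methoxycarbonyl)phenyl member one of -18.2 kcal/mol, so that the acetoxymethyl member lies 3.3 kcal/mol lower.

In the zero-point-corrected energy the reaction energy of the acetoxymethyl member is -22.3 kcal/mol and that of the 4-(methoxycarbonyl)phenyl member -19.0 kcal/mol; the difference comes to 3.3 kcal/mol, and the lower value belongs to the acetoxymethyl member.

On paper, the 4-(methoxycarbonyl)phenyl member's reaction forwards and the acetoxymethyl member's backwards add up to an exchange, whose energy is the 4-(methoxycarbonyl)phenyl member's reaction energy less the acetoxymethyl member's.

On going from electronic energy to the zero-point-corrected energy the reaction energy of the acetoxymethyl member shifts by -0.8 kcal/mol, the one of the 4-(methoxycarbonyl)phenyl member by -0.8 kcal/mol: the difference stays at +3.3 kcal/mol, the same to the tenth.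

The count for this class covers 368 pairs built from 264 reactions: a pair's difference changes by a median of 0.1 kcal/mol, against 0.5 kcal/mol for a reaction energy alone, both as sizes; in eight pairs out of ten the change is 0.3 kcal/mol or less; a lower member is named in electronic energy in 303 pairs; in the zero-point-corrected energy that member stays lower in 298, gives way in none, and the call is too close in 5; this pair was itself counted.

If the pair is a new one of this class, the difference in electronic energy serves as the estimate in the zero-point-corrected energy, to within 0.3 kcal/mol eight times out of ten; the ranking is kept in 298 of 303 ranked pairs; single reaction energies are shifted at least twice as much, 0.5 kcal/mol against 0.1 kcal/mol in the median; agreement between the two settings is counted; the accuracy of the harmonic treatment is a separate matter.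

The rule holds exactly here: the difference is the same to the tenth at both settings; and the acetoxymethyl member keeps the lower reaction energy from electronic energy to the zero-point-corrected energy.

How often such an estimate holds was counted on some computed cases of the class; for further cases it may hold less often.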